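`CC(C)(C)O[C:3]1=[C:6](C)[C:7](=[O:10])[C:2](=[O:9])[O:1]1`

A tert-butoxy group on C3 and a methyl group on C6 stand at the two ends of the ring double bond in the reaction `CC(C)(C)O[C:3]1=[C:6](C)[C:7](=[O:10])[C:2](=[O:9])[O:1]1>>CC(C)(C)O[C:3]([C:6](C)=[C:7]=[O:10])=[O:1].[C-:2]#[O+:9]`. The ring has five atoms: O1, C2, C7, C6 and C3. O1 links C3 to C2, so C3 carries two oxygens, the ring oxygen and the oxygen of the tert-butoxy group. C2 bears the carbonyl oxygen O9, and its ring neighbour C7 bears the carbonyl oxygen O10, so two carbonyl groups stand next to each other in the ring. Neither C2 nor C7 carries any carbon substituent outside the ring. The methyl group on C6 is the one carbon substituent bound directly to a ring atom.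

Two molecules stand on the right of the arrow. One is `[C-:2]#[O+:9]`, carbon monoxide, built from C2 and O9 alone. The other is `C[C:6](=[C:7]=[O:10])[C:3](=[O:1])OC(C)(C)C`, an open chain in which C6 holds the methyl group and links C3 to C7. In that chain C3 is the carbonyl carbon of a tert-butyl ester, with O1 as its carbonyl oxygen, and C7 with O10 is the end of a ketene group.

The drawn change can be read bond by bond. O1-C2 breaks and C2-C7 breaks, so the ring opens and C2 departs with O9. These are the only two bonds that are lost, and no bond forms between atoms that were apart. Everything else happens in bonds already present. O1-C3 rises to a double bond. C6-C3 drops to a single bond. C7-C6 rises to a double bond. C2-O9 rises to a triple bond. The open question is how high the saddle point of this ring opening stands.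

No structure was relaxed in a solvent: each number there rests on single points at the gas-phase geometries and is set against the gas phase; energies are electronic, at B3LYP-D3(BJ)/def2-SVP, the barrier counted from the minimum at the reactant end of the path; 0.5 kcal/mol or less counts as about the same. For the opening of this ring, the calculation finds a barrier of 21.4 kcal/mol in the gas phase. C3 keeps the tert-butoxy group and C6 keeps the methyl group on both sides of the arrow. Acetonitrile raises the barrier by 4.3 kcal/mol in the conductor-like model and raises it by 5.2 kcal/mol in SMD. C7 stays bonded to O10 and to C6 on both sides of the arrow. Toluene raises the barrier by 2.3 kcal/mol in the conductor-like model and raises it by 3.1 kcal/mol in SMD. Of the two solvents in the conductor-like model, acetonitrile gives the higher barrier, by 2.0 kcal/mol. Charges are IAO charges. The labelled atoms are the ring atoms O1, C2, C3, C6 and C7 and the carbonyl oxygens O9 and O10; at them O1-C2 and C2-C7 break, and O1-C3, C2-O9, C7-C6 and C6-C3 change their bond order. The labelled atoms bear about as much charge, whatever its sign, at the transition state as at the reactant end of the path. Of every 100 steps computed alike whose labelled atoms bear about as much charge, signs aside, at the transition state, acetonitrile in the conductor-like model lowers the barrier in 48, leaves it about the same in 35 and raises it in 17: this step is one of the 17 with the higher barrier; in SMD acetonitrile raises this step's barrier.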